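As drawn, `CC(C)[C-:2]([CH:9]=[CH2:4])[N+:3]#[C:8]C>>CC(C)[C:2]1=[CH:9][CH2:4][C:8](C)=[N:3]1` has a methyl group on C8 and two hydrogens on the terminal carbon C4, the two atoms that become bonded. The step drawn here, read from left to right, is a 1,5-electrocyclisation of a C-vinyl nitrile ylide. C8 ends a triple bond to N3, which carries the formal positive charge. N3 is joined to C2, the formally negative carbon, and C2 also carries an isopropyl group and the vinyl group made up of C9 and C4. The reactant is an open chain, with C4 and C8 at the two ends of the sequence C4, C9, C2, N3, C8. The C8-C4 bond forms between these ends. C2-C9 rises to a double bond, and C9-C4 drops to a single bond. The triple bond at N3 is drawn as a double bond in the product. The new five-membered ring holds N3, C2, C9, C4 and C8: C4 is now a ring methylene, C8 bears its methyl group and a double bond to N3, and the formal charges are gone. One level throughout, B3LYP-D3(BJ)/def2-SVP, gas phase, geometries and harmonic frequencies included; in this class one molecule passes through the saddle point; each barrier is taken from the reactant at its lowest located minimum. The energy that vibrations keep at absolute zero, the zero-point energy, differs between starting point and saddle point: that difference is added to the electronic barrier. With zero-point energy the barrier of this step reads 12.0 kcal/mol, in electronic energy 12.7 kcal/mol: they differ by the correction, -0.7 kcal/mol. Among 73 steps of this class the correction runs from -0.6 kcal/mol to -0.3 kcal/mol in four cases of five, with -0.5 kcal/mol as its median; the step told here lies under that range. With only the electronic barrier of a further step in hand: take off 0.5 kcal/mol, keep 0.2 kcal/mol as margin; at least four of five counted steps lay inside. Tried on this step: 12.7 kcal/mol with 0.5 kcal/mol taken off comes to 12.2 kcal/mol; the calculation gives 12.0 kcal/mol: 0.2 kcal/mol off, inside the margin; the margin is the greater distance from the median to an end of the range, so a step past the end nearer the median may still fall inside it.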